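How far, and which way, does the barrier of this step shift between two kinds of calculation, and what do I allow for on a next step of its kind?

Let us start with what the drawings show, group by group. One molecule, `Cl[C:1](=[CH2:8])[CH:2]=[O:3]`, is an aldehyde with three carbons in its chain: C2 carries the carbonyl oxygen O3 and one hydrogen, C1 next to it carries a chlorine, and C8 is a methylene end joined to C1 by a double bond. The other molecule, `C1C[CH:5]=[CH:7]O1`, is a five-membered ring of four carbons and one oxygen. Its double bond runs between C5 and C7, and each of these two atoms bears one hydrogen. C7 is bonded to the ring oxygen, and C5 is bonded to a ring methylene group. The whole step reads `Cl[C:1](=[CH2:8])[CH:2]=[O:3].C1C[CH:5]=[CH:7]O1>>Cl[C:1]1=[CH:2][O:3][C@@H:5]2CCO[C@@H:7]2[CH2:8]1`.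

As drawn, from left to right, this step is a hetero-Diels-Alder reaction of a heterodiene with an alkene.

The atoms C8, C1, C2 and O3 make up the heterodiene, and C5 and C7 make up the alkene. Two bonds form: C8-C7 joins the methylene end of the aldehyde to the alkene carbon that bears the ring oxygen, and O3-C5 joins the carbonyl oxygen to the other alkene carbon. C8-C1, C2-O3 and C7-C5 each drop to a single bond, and C1-C2 rises to a double bond. At the saddle point the reacting atoms form a ring of six atoms, and the shape is exo. The product, `Cl[C:1]1=[CH:2][O:3][C@@H:5]2CCO[C@@H:7]2[CH2:8]1`, holds a new six-membered ring, fused to the five-membered ring along C5-C7. In it C5 bears O3, C7 bears C8, and the chlorine on C1 stands on the new double bond.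

Counted from the separated molecules: electronic energies, gas phase, geometries from B3LYP-D3(BJ)/def2-SVP throughout.

This step's barrier is 17.0 kcal/mol at B3LYP-D3(BJ)/def2-SVP and 24.2 kcal/mol at ωB97M-V/def2-TZVP: it moves by +7.2 kcal/mol.

Of its class 153 steps are computed alike: for them that move has a median of +7.1 kcal/mol, and eight of ten lie between +6.2 kcal/mol and +8.0 kcal/mol: this step lies inside that span.

Add the class's median to a barrier at B3LYP-D3(BJ)/def2-SVP: in eight of ten or more of these steps the sum lay within 0.9 kcal/mol of the barrier at ωB97M-V/def2-TZVP; on a next step of the class allow for as much.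

Tried on this step: 24.1 kcal/mol expected, 24.2 kcal/mol found at ωB97M-V/def2-TZVP: off by 0.1 kcal/mol, inside the allowance.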